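`CC(C)(C)Oc1cccc[c:8]1[C:2](=O)[N:1]=[N+:7]=[N-:3]`

A: On the left, ring carbon C8 carries the carbonyl carbon C2, and the ring carbon next to C8 carries the tert-butoxy group. C2 holds its carbonyl oxygen and N1, and N1 is one end of the azide chain N1, N7, N3, with the formal plus charge on N7 and the formal minus charge on N3. The step as drawn is `CC(C)(C)Oc1cccc[c:8]1[C:2](=O)[N:1]=[N+:7]=[N-:3]>>CC(C)(C)Oc1cccc[c:8]1[N:1]=[C:2]=O.[N:7]#[N:3]`.

B: And what do you call it?

A: The step drawn here, read from left to right, is a Curtius rearrangement.

B: Which bonds does the drawing change?

A: C8-N1 forms, C8-C2 breaks and N1-N7 breaks. C2-N1 rises to a double bond, and N7-N3 rises to a triple bond. N7 and N3 leave as a molecule of nitrogen, and the tert-butoxy group stays on its ring carbon. So C8 trades C2 for N1, and C2 stays attached to N1 and keeps its oxygen.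

B: That trade is what I want to follow along the path. Give me the ground rules for the numbers.

A: Here energies are given in electronic energy at B3LYP-D3(BJ)/def2-SVP in the gas phase, unless something else is named, and a barrier is counted from the minimum at the reactant end of the path. Also, bond orders are Wiberg bond orders in the IAO basis.

B: Take C8, N1 and N7. How do they stand at the opening of the stretch of the path in which the bonds change?

A: 2% into the stretch of the path in which the bonds change, the electronic energy at B3LYP-D3(BJ)/def2-SVP in the gas phase stands at 11.6 kcal/mol above the minimum at the reactant end of the path; C8-N1 is 2.36 Å long (bond order 0.02), C8-C2 is 1.52 Å long (0.94), N1-N7 is 1.34 Å long (1.32).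

B: Where does the transition state lie?

A: The transition state lies at 22% of the stretch of the path in which the bonds change. Judged by how far the bond changes have come, the transition state is early.

B: How high does it stand?

A: The calculation gives a 35.2 kcal/mol barrier in electronic energy above the minimum at the reactant end of the path at B3LYP-D3(BJ)/def2-SVP in the gas phase. Beside it stands a 26.8 kcal/mol barrier in electronic energy above the minimum at the reactant end of the path at ωB97M-V/def2-TZVP//B3LYP-D3(BJ)/def2-SVP in the gas phase. The path runs in one stage.

B: Does N1-N7 change together with the two bonds at C8, or one after the other?

A: Along the path N1-N7 changes before C8-N1, and along the path N1-N7 changes before C8-C2.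

B: How far along the stretch does each of the three bonds reach half of its change?

A: N1-N7 reaches half of its change at 17% of the stretch of the path in which the bonds change, C8-N1 reaches half of its change at 44% of that stretch, and C8-C2 reaches half of its change at 46% of that stretch.

B: And at the transition state itself, where does N1-N7 stand against the two bonds at C8?

A: At the transition state, N1-N7 is further along than C8-N1, and at the transition state, N1-N7 is further along than C8-C2.

B: How do C8 and its two partners, C2 and N1, stand past the transition state?

A: 76% into the stretch of the path in which the bonds change, the electronic energy at B3LYP-D3(BJ)/def2-SVP in the gas phase stands at 19.6 kcal/mol below the minimum at the reactant end of the path; C8-N1 is 1.46 Å long (bond order 0.91), C8-C2 is 1.99 Å long (0.11), N1-N7 is 2.58 Å long (0.01). At 76% of that stretch the path is not yet at its end: the energy there lies 32.8 kcal/mol above the minimum at the product end of the path. The calculation finds a -52.4 kcal/mol reaction energy in electronic energy between the minima at the two ends of the path at B3LYP-D3(BJ)/def2-SVP in the gas phase. With the geometries unchanged, a better level, ωB97M-V/def2-TZVP, gives this step a reaction energy of -61.0 kcal/mol.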